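On seeing `NC(=O)C[C@H]1CO1` and `C=CCOC(N)=O` side by side, the forecaster thought of a carbamoyl group passing from carbon to oxygen. The drawn structures fix the bookkeeping. In the labelled reaction `N[C:7](=O)[CH2:2][C@H:5]1C[O:4]1>>N[C:7](=O)[O:4]C[CH:5]=[CH2:2]` the amide carbon C7 is attached to the methylene carbon C2, and C2 is attached to C5, a member of the three-membered epoxide ring that also holds O4. To reach the allyl carbamate, C7-O4 forms, C7-C2 breaks and C5-O4 breaks, while C2-C5 rises to a double bond. The reacting atoms form a ring of four atoms at the transition state.

The forecaster reasoned that a shift through four centres would be geometrically disfavoured, with orbitals that could not line up in so tight a cycle. It thought that the electrophilic carbonyl carbon would help, and that the opening of the epoxide would help as well. The forecaster concluded that without catalyst or solvent the barrier should nevertheless stay high. For the geometry it expected the three forming and breaking bonds to stand at intermediate stages of their change, with both breaking bonds stretched and C7-C2 stretched further than C5-O4. The forecaster argued that the rigid four-centre arrangement would force the bond changes to run synchronously, so that the transition state should be central and not early, whatever the energy released.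

The geometry comes before the energy. The carbon-carbon bond to the amide group starts with C7-C2 measuring 1.53 Å at the reactant end of the path, and the optimised saddle point has C7-C2 measuring 1.94 Å at the transition state. On this distance, the forecast of 2.10 Å for C7-C2 was 0.16 Å too long. The epoxide bond that opens begins with C5-O4 measuring 1.42 Å at the reactant end of the path; the saddle point shows C5-O4 measuring 1.96 Å at the transition state. The forecast of 1.95 Å for C5-O4 was 0.01 Å too short, which counts as a hit. The guess that C7-C2 would be stretched further than C5-O4, however, did not hold. The new bond to oxygen completes the set of distances, with C7-O4 measuring 1.86 Å and C7-O4 measuring 1.36 Å at the product end of the path.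

How far has each bond come in electronic terms? For what follows, bond orders are Wiberg bond orders in the IAO basis and charges are IAO charges, at B3LYP-D3(BJ)/def2-SVP. In the calculation, C7-O4 has covered 41% of the way to its product bond order at the transition state, and C7-C2 has covered 51% of the way to its product bond order. For the epoxide bond, C5-O4 has covered 65% of the way to its product bond order, and on average the three forming and breaking bonds stand at 52% of their change in bond order. On this measure the bond changes are less synchronous than forecast, with C5-O4 ahead of C7-O4. The bond between the two future alkene carbons carries a C2-C5 bond order of 1.36. As to where the saddle point lies along the path, the blind forecast that the transition state would be central holds: this is a central transition state.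

There remains the height of the climb. As a convention, barriers are counted from the minimum at the reactant end of the path; unless something else is named they are given in electronic energy, in the gas phase, at M06-2X/def2-TZVP//B3LYP-D3(BJ)/def2-SVP. Across the whole step the calculation finds a reaction energy of -14.7 kcal/mol in electronic energy between the minima at the two ends of the path at M06-2X/def2-TZVP//B3LYP-D3(BJ)/def2-SVP in the gas phase. The rearrangement has to pass a 67.9 kcal/mol barrier in electronic energy above the minimum at the reactant end of the path at M06-2X/def2-TZVP//B3LYP-D3(BJ)/def2-SVP in the gas phase. With respect to this quantity, the blind forecast of 48.0 kcal/mol for the barrier in electronic energy above the minimum at the reactant end of the path at M06-2X/def2-TZVP//B3LYP-D3(BJ)/def2-SVP in the gas phase was 19.9 kcal/mol too low.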